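The forecaster could see the two drawn molecules, the bonds that change, the level, the medium and the question asked, and it could see no number of the calculation. We begin from the same place, with the drawing on the board.

As drawn, from left to right, this step is a [2+2] cycloaddition of two ketenes to a cyclobutane-1,3-dione.

Partner A is `CC[CH:2]=[C:4]=O`, which bears C2 and C4, and partner B is `O=[C:6]=[CH:1]Br`, which bears C1 and C6.

What can we read off these two structures? The ethyl group stands on C2 and the bromine on C1. C2 and C1 are the terminal ketene carbons, and each still bears one hydrogen. C4 and C6 are the central ketene carbons, and each bears one oxygen. Two bonds form, C2-C6 and C4-C1, and each joins a terminal carbon of one partner to the central carbon of the other. C2-C4 drops to a single bond, and C1-C6 drops to a single bond. The drawn product has a four-membered ring with its two carbonyl groups across from each other.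

What would somebody make of that with no computer at hand? The forecaster reasoned that the ethyl group would push electron density toward C2, and that this would make C2 the best nucleophile of the pair. It reasoned that the bromine would withdraw density from partner B and leave C6 the most electrophilic carbonyl carbon present. The forecaster concluded that C2-C6 should lead at the transition state. It expected that bond to be well advanced there, and it expected C4-C1 to lag far behind. It judged that one bond well formed and the other barely begun would make a central transition state. The forecaster reasoned that a polarity match between the two partners should bring the barrier below that of a symmetric dimerization.

Now we turn to the calculation and take the geometry in hand, one new bond at a time. The optimised saddle point has C2-C6 at 1.70 Å at the transition state.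

The forecast of 1.98 Å for C2-C6 was 0.28 Å too long.

At the same saddle point we find C4-C1 at 2.67 Å. As to that bond, the forecast of 2.65 Å for C4-C1 was 0.02 Å too short, which counts as a hit. At the right of the board we write the targets for these two bonds, C2-C6 at 1.54 Å at the product end of the path and C4-C1 at 1.55 Å.

Lengths alone leave us short of a common scale, and the next question needs a yardstick: by bond order is meant the Wiberg bond order in the IAO basis, by charge the IAO charge, at B3LYP-D3(BJ)/def2-SVP. How far has each bond come by the saddle point? The structure carries a bond order of 0.67 for C2-C6 at the transition state and a bond order of 0.13 for C4-C1. In terms of the journey, C2-C6 has covered 71% of the way to its product bond order, and C4-C1 has covered 14% of the way to its product bond order. The ketene double bonds of the drawing appear with a bond order of 1.23 for C2-C4 and a bond order of 1.44 for C1-C6. Averaging over the new bonds, the two forming bonds have made 42% of their change in bond order on average. We add to the board a synchronicity of 0.33 at the transition state. On the look of the saddle point, the blind forecast that the transition state would be central holds: this is a central transition state. The path runs in one stage.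

What happens between the two molecules as a whole? Partner A has given up 0.43 e of charge at the transition state, and partner B has taken up 0.43 e of charge at the transition state.

Now for the energies, where we fix the convention before anything else: energies are given in electronic energy at ωB97M-V/def2-TZVP//B3LYP-D3(BJ)/def2-SVP in the gas phase, unless something else is named, and a barrier is counted from the complex of the two partners. We start with the orbitals of the two partners. Partner A offers the HOMO of partner A at -6.3 eV at B3LYP-D3(BJ)/def2-SVP, and partner B offers the LUMO of partner B at -2.3 eV at B3LYP-D3(BJ)/def2-SVP. Pairing the orbitals both ways, the gap from the HOMO of partner B to the LUMO of partner A at B3LYP-D3(BJ)/def2-SVP, 5.5 eV, is larger than the gap from the HOMO of partner A to the LUMO of partner B at B3LYP-D3(BJ)/def2-SVP, 3.9 eV.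

What does the whole step deliver from one end to the other? For that we write down a reaction energy in electronic energy between the minima at the two ends of the path at ωB97M-V/def2-TZVP//B3LYP-D3(BJ)/def2-SVP in the gas phase that comes to -27.6 kcal/mol.

Then comes the climb, which we split into its parts. The bill for the one molecule is 11.2 kcal/mol of electronic energy to distort partner A into its transition-state shape at B3LYP-D3(BJ)/def2-SVP in the gas phase. The bill for the other is 27.7 kcal/mol of electronic energy to distort partner B into its transition-state shape at B3LYP-D3(BJ)/def2-SVP in the gas phase. Against these two bills stands an electronic interaction energy of -30.6 kcal/mol between the two distorted partners at the transition state at B3LYP-D3(BJ)/def2-SVP in the gas phase. On the board the account reads like this: the 11.2 kcal/mol of electronic energy to distort partner A, the 27.7 kcal/mol of electronic energy to distort partner B and the electronic interaction energy of -30.6 kcal/mol between them add up to the barrier of 8.3 kcal/mol in electronic energy above the separated molecules at B3LYP-D3(BJ)/def2-SVP in the gas phase.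

One number is still missing from the board, and it is the height from the complex, a barrier of 15.5 kcal/mol in electronic energy above the complex of the two partners at ωB97M-V/def2-TZVP//B3LYP-D3(BJ)/def2-SVP in the gas phase.

The blind forecast of 22.0 kcal/mol for the barrier in electronic energy above the complex of the two partners at ωB97M-V/def2-TZVP//B3LYP-D3(BJ)/def2-SVP in the gas phase was 6.5 kcal/mol too high.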